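`COC(=O)C[C:4]#[N+:9][S-:1].FC(F)(F)[C:2]#[CH:7]`

Both reactions start from the same molecule, `COC(=O)C[C:4]#[N+:9][S-:1]`, whose chain ends in a carbon, a nitrogen and a sulfur, with the methyl ester group on the methylene next to that carbon. Its partner is a terminal alkyne. Two bonds form in the step: C4-C2 from the carbon of the chain to the substituted alkyne carbon, and S1-C7 from sulfur to the alkyne carbon that carries hydrogen. The drawn product has a five-membered ring holding sulfur and nitrogen. One change separates the two reactions: the group on C2, trifluoromethyl in `[CH:7]#[C:2]C(F)(F)F` and 2-thienyl in `[CH:7]#[C:2]c1cccs1`. It sits directly on an atom that takes a new bond, and it stands next to C7.

What should that change do to the barrier? The forecaster reasoned that the filled orbital of the sulfur end would interact with the empty orbital of the alkyne. A lower empty orbital should mean a stronger interaction at the transition state and a lower barrier. The trifluoromethyl group was expected to pull that orbital down strongly. The 2-thienyl group would pull it down only somewhat, and it would have to give up some conjugation as the alkyne bent at C2. The forecaster expected the trifluoromethyl member to have the lower barrier and guessed the size of the gap.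

Energies are given in electronic energy at ωB97M-V/def2-TZVP//B3LYP-D3(BJ)/def2-SVP in the gas phase, unless something else is named, and a barrier is counted from the separated molecules. The blind forecast that the trifluoromethyl member would have the lower barrier holds: the barrier in electronic energy above the separated molecules at ωB97M-V/def2-TZVP//B3LYP-D3(BJ)/def2-SVP in the gas phase for the 2-thienyl member, 8.3 kcal/mol, is higher than that for the trifluoromethyl member, 5.5 kcal/mol. As for the size of the difference, the blind forecast of 3.0 kcal/mol for the gap by which the trifluoromethyl member would lie below the other, both barriers taken in electronic energy above the separated molecules at ωB97M-V/def2-TZVP//B3LYP-D3(BJ)/def2-SVP in the gas phase, came out 0.2 kcal/mol too large, which counts as a hit. From the trifluoromethyl member to the 2-thienyl member, the barrier in electronic energy above the separated molecules at ωB97M-V/def2-TZVP//B3LYP-D3(BJ)/def2-SVP in the gas phase of the 2-thienyl member lies 2.8 kcal/mol above that of the trifluoromethyl member.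

Each transition state has C4-C2 forming at the varied carbon and S1-C7 forming at its neighbour. How far have these two bonds come in each member? Bond orders are Wiberg bond orders in the IAO basis, at B3LYP-D3(BJ)/def2-SVP. The two members are about the same in the mean share of their change in bond order that the two forming bonds have made, the share of its change in bond order that C4-C2 has made, the share of its change in bond order that S1-C7 has made and the synchronicity, all at the transition state. The transition state is early in both members.

Where does the step end? The reaction energy in electronic energy between the separate, relaxed molecules of the two sides at ωB97M-V/def2-TZVP//B3LYP-D3(BJ)/def2-SVP in the gas phase for the trifluoromethyl member, -95.4 kcal/mol, is lower than that for the 2-thienyl member, -88.8 kcal/mol.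

How far does the effect hang on the method? The barrier in electronic energy above the separated molecules at B3LYP-D3(BJ)/def2-SVP in the gas phase for the 2-thienyl member, 3.5 kcal/mol, is higher than that for the trifluoromethyl member, 1.1 kcal/mol.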